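`C=C/[CH:3]=[CH:8]\[CH:7]=[CH:6]/[CH2:2]c1ccoc1>>C=C[CH2:3]/[CH:8]=[CH:7]\[CH:6]=[CH:2]\c1ccoc1`

`C=C/[CH:3]=[CH:8]\[CH:7]=[CH:6]/[CH2:2]c1ncco1>>C=C[CH2:3]/[CH:8]=[CH:7]\[CH:6]=[CH:2]\c1ncco1`

The two reactions drawn here belong to one class: read from left to right, each is a [1,5]-sigmatropic hydrogen shift.

The two structures differ at one place, the five-membered ring on C2: the 3-furyl member bears a furan ring, bound through a carbon that has no bond to the ring oxygen, and the oxazol-2-yl member bears an oxazole ring, bound through the carbon between the ring oxygen and the ring nitrogen. The rest of each molecule is an open chain of seven carbon atoms with three double bonds: the terminal vinyl group on C3, then C8-C3 and C6-C7. C2, the methylene carbon at the other end of the chain, carries H2 and the ring. In both reactions H2-C2 breaks and H2-C3 forms. C2-C6 rises to a double bond, C6-C7 drops to a single bond, C7-C8 rises to a double bond, and C8-C3 drops to a single bond. The varied ring thus stands directly on C2, the atom that gives up H2, and four chain bonds from C3, the atom that receives it. Each product is an isomer of its reactant: C3 is now a methylene carbon between the vinyl group and C8, and the ring stands at the end of a diene running from C2 to C8.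

Electronic energy and the gas phase apply to every barrier here; at 1.0 kcal/mol or less a gap counts as too close to call; for either member a barrier is the height above the reactant at its lowest located minimum; each structure is the one optimised at B3LYP-D3(BJ)/def2-SVP, whatever the level of its energy.

For the 3-furyl member the barrier at M06-2X/def2-TZVP is 39.8 kcal/mol, for the oxazol-2-yl member it is 38.7 kcal/mol, a gap of 1.1 kcal/mol with the oxazol-2-yl member as the lower.

At ωB97M-V/def2-TZVP one finds a barrier of 39.6 kcal/mol for the 3-furyl member and of 38.7 kcal/mol for the oxazol-2-yl member; at 0.9 kcal/mol apart the two are too close to call.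

Set against M06-2X/def2-TZVP, ωB97M-V/def2-TZVP moves the 3-furyl member's barrier by -0.2 kcal/mol and the oxazol-2-yl member's by 0.0 kcal/mol; the oxazol-2-yl member's barrier less the 3-furyl member's makes a gap of -1.1 kcal/mol before the change and of -0.9 kcal/mol after, a move of 0.2 kcal/mol.

Among 243 counted pairs that 139 reactions of the class form, the median size of a barrier's move is 0.2 kcal/mol, that of a gap's move 0.2 kcal/mol; 0.5 kcal/mol or less is the move of eight gaps in ten; taken over the 111 pairs whose gap is called at M06-2X/def2-TZVP: the same order at ωB97M-V/def2-TZVP in 102, the other order in none, too close to call in 9; the class's count takes in this pair too.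

If a further pair of this class is in question, the gap at ωB97M-V/def2-TZVP is estimated as the gap at M06-2X/def2-TZVP, plus or minus 0.5 kcal/mol in eight cases of ten; a barrier by itself moves by 0.2 kcal/mol in the median, no further than a gap (0.2 kcal/mol); the 0.5 kcal/mol comes from the spread of the gaps' moves and says nothing of the error of either level.

With 0.2 kcal/mol, the move of this pair's gap lies within the allowance of 0.5 kcal/mol; the oxazol-2-yl member has the lower barrier at M06-2X/def2-TZVP; at ωB97M-V/def2-TZVP the two are too close to call.

How often such an estimate holds was counted on some computed cases of the class; for further cases it may hold less often.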